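`C[C:8](C)=[CH:2][CH2:7][O:1][S@:3](=O)C#N`

I start with the ring of five atoms in which the bonds change: C8, C2, C7, O1 and S3. The step as drawn is `C[C:8](C)=[CH:2][CH2:7][O:1][S@:3](=O)C#N>>C[C:8](C)([CH:2]=[CH2:7])[S@@:3](=O)(C#N)=[O:1]`. The step drawn here, read from left to right, is a [2,3] rearrangement of an allyl sulfinate to an allyl sulfone.

I read the bonds off the drawing. C8-S3 forms. C7-O1 breaks. C2-C7 rises to a double bond. C8-C2 drops to a single bond. O1-S3 gains double-bond character. O1 stays on S3 from one side of the drawing to the other.

Now the groups. C8 carries two methyl groups. C2 carries one hydrogen. C7 is a methylene end. S3 carries the cyano group and a second oxygen.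

I have three questions. How long are the two reacting bonds at the saddle point? Which of them moves first? Where does the saddle point lie between the two ends?

I take lengths now. The starting structure has C7-O1 measuring 1.45 Å at the reactant end of the path. The saddle point shows C8-S3 at 2.61 Å and C7-O1 at 2.15 Å at the transition state. The product has C8-S3 measuring 1.87 Å at the product end of the path.

Lengths alone leave the extent of change open, so I turn to bond orders. The charges are IAO charges and the bond orders are of Wiberg's kind, in the IAO basis, at B3LYP-D3(BJ)/def2-SVP. C7-O1 has made 67% of its change in bond order at the transition state, and C8-S3 has made 21% of its change in bond order. On average the two forming and breaking bonds stand at 44% of their change in bond order, and the transition state is central. Along the path C7-O1 changes before C8-S3, and along the path the bonds change in one stage.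

What about the carbon chain? At the saddle point I find a bond order of 1.48 for C2-C7 at the transition state and a bond order of 1.41 for C8-C2.

What happens to the charge on the sulfur-oxygen pair? The calculation has O1 with a charge of -0.56 e at the reactant end of the path, then O1 with a charge of -0.76 e at the transition state. For sulfur it has S3 with a charge of 1.32 e at the reactant end of the path, then S3 with a charge of 1.46 e at the transition state.

That leaves the energy. Unless the sentence names something else, read every energy as free energy (low modes after Grimme, 1 M) at ωB97M-V/def2-TZVP on geometries from B3LYP-D3(BJ)/def2-SVP in the gas phase and every barrier as measured from the minimum at the reactant end of the path. The climb comes out as a barrier of 27.9 kcal/mol above the minimum at the reactant end of the path, in free energy (low modes after Grimme, 1 M) at ωB97M-V/def2-TZVP//B3LYP-D3(BJ)/def2-SVP in the gas phase. Where does the step end? It closes with a reaction energy of -7.8 kcal/mol between the minima at the two ends of the path, in free energy (low modes after Grimme, 1 M) at ωB97M-V/def2-TZVP//B3LYP-D3(BJ)/def2-SVP in the gas phase.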